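`C/[N+:6]([CH2-:2])=[CH:8]\C#N.C[C:1]#[C:5]Br`

Which bonds have to be made between C8, C5, C2 and C1, and which have to give way, in this step: `C/[N+:6]([CH2-:2])=[CH:8]\C#N.C[C:1]#[C:5]Br>>C[N:6]1[CH2:2][C:1](C)=[C:5](Br)[C@H:8]1C#N`?

The step drawn here, read from left to right, is a 1,3-dipolar cycloaddition of an azomethine ylide to an alkyne.

What is new on the product side? Two bonds form: C8-C5 and C2-C1. Among the bonds as drawn, none breaks outright. The triple bond C5-C1 of the alkyne is a double bond in the product, and the carbon-nitrogen double bond of the ylide is a single bond there.

What does each partner bring? The ylide `[CH2-:2]/[N+:6](C)=[CH:8]/C#N` is a chain of C2, N6 and C8. C2 is a methylene end with a negative formal charge, N6 has a positive formal charge and a methyl group, and C8 bears one hydrogen and the cyano group. The alkyne `C[C:1]#[C:5]Br` has a methyl group on C1 and a bromine on C5.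

What comes out? The product `C[C:1]1=[C:5](Br)[C@@H:8](C#N)[N:6](C)[CH2:2]1` is a neutral five-membered ring with one nitrogen. In it, N6 is bonded to C2, C2 to C1, C1 to C5, C5 to C8, and C8 to N6. C8 is a stereocentre, drawn with one configuration.

The geometries come from B3LYP-D3(BJ)/def2-SVP and stay the same at both levels; all energies are electronic energies in the gas phase; by reaction energy is meant the difference between the separate, relaxed molecules of the two sides.

At B3LYP-D3(BJ)/def2-SVP this step's reaction energy is -77.5 kcal/mol; at ωB97M-V/def2-TZVP it is -82.7 kcal/mol: the reaction energy shifts by -5.2 kcal/mol.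

In this class, with 482 steps counted, shifts run from -5.5 kcal/mol to -1.4 kcal/mol in eight cases of ten, with a median of -3.8 kcal/mol; among those counted, this step lies inside that span.

For a further step of this class, the estimate of the reaction energy at ωB97M-V/def2-TZVP is the value at B3LYP-D3(BJ)/def2-SVP less 3.8 kcal/mol, with a margin of 2.4 kcal/mol (how far that span reaches from its median); the margin tells how well the one level can stand in for the other in this class, not how accurate either is.

Applied to this step, the rule turns -77.5 kcal/mol into -81.3 kcal/mol (less 3.8 kcal/mol); at ωB97M-V/def2-TZVP the calculation gives -82.7 kcal/mol; the difference, 1.4 kcal/mol, is inside the margin.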